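`C1CC1/[CH:1]=[CH:7]/[CH:4]=[CH2:9].O=[N+]([O-])[CH:5]=[CH2:3]`

A cyclopropyl group sits on C1 and a nitro group on C5 in the reaction as drawn: `C1CC1/[CH:1]=[CH:7]/[CH:4]=[CH2:9].O=[N+]([O-])[CH:5]=[CH2:3]>>O=[N+]([O-])[C@H:5]1[CH2:9][CH:4]=[CH:7][C@@H:1](C2CC2)[CH2:3]1`. As drawn, from left to right, this step is a Diels-Alder reaction. The diene `[CH2:9]=[CH:4]/[CH:7]=[CH:1]/C1CC1` is an open chain of four carbons, C1, C7, C4 and C9, with C7-C1 and C9-C4 drawn as double bonds and C4-C7 drawn as a single bond. The cyclopropyl group stands on C1, one terminus of the chain; the other terminus, C9, is a methylene end with no group on it. The partner `[CH2:3]=[CH:5][N+](=O)[O-]` is nitroethene, in which C5-C3 is drawn as a double bond: C5 bears the nitro group and C3 is a methylene end. The product `O=[N+]([O-])[C@H:5]1[CH2:9][CH:4]=[CH:7][C@@H:1](C2CC2)[CH2:3]1` is one molecule, with a ring of six carbons, C5, C9, C4, C7, C1 and C3. Two bonds are new on the product side: C9-C5 joins the methylene end of the diene to the carbon bearing the nitro group, and C1-C3 joins the carbon bearing the cyclopropyl group to the methylene end of nitroethene. No bond is gone outright. C7-C1 drops to a single bond, C9-C4 drops to a single bond and C5-C3 drops to a single bond, while C4-C7 rises to a double bond, the one double bond of the ring. C5 and C1 are drawn in the product as stereocentres, each with a defined configuration. Throughout this class two molecules become one; both reaction energies are taken between the separate, relaxed molecules of the two sides, the reactant side's energy being taken off the product side's; energies, geometries and harmonic frequencies alike come from B3LYP-D3(BJ)/def2-SVP, gas phase; each species counts as an ideal gas at 1 atm, 298.15 K. In electronic energy the reaction energy is -47.4 kcal/mol, in free energy -28.3 kcal/mol: this step's correction comes to +19.1 kcal/mol. By itself the entropy term is +14.7 kcal/mol: of two molecules' translation and rotation only one molecule's is left in the product; beside the entropy term stands +4.4 kcal/mol of zero-point energy and thermal enthalpy. Across all classes, over 22,021 computed steps in which two molecules become one (none larger than 28 non-hydrogen atoms), the corrections have their median at +18.1 kcal/mol; +16.1 kcal/mol to +19.7 kcal/mol holds four in five; so a step of no known class is estimated by its electronic reaction energy plus 18.1 kcal/mol, with 2.0 kcal/mol as the margin. The margin is too narrow for some kinds of joining, though, whose correction is only about 15 kcal/mol. Narrowed to this class (4,078 counted steps) the median correction is +18.9 kcal/mol and four in five fall between +17.3 kcal/mol and +19.7 kcal/mol; the step told here stands inside that range. The reaction energy in free energy of a further step of this class is estimated by its electronic reaction energy plus 18.9 kcal/mol, the margin being 1.6 kcal/mol (how far that range reaches from its median); the two margins come from how far the corrections scatter; the error of the level itself is in neither. For this step the coarser estimate is -29.3 kcal/mol, the computed value -28.3 kcal/mol: 1.0 kcal/mol away, inside the coarser rule's margin of 2.0 kcal/mol. The class's rule on this step: -47.4 kcal/mol plus 18.9 kcal/mol gives -28.5 kcal/mol, 0.2 kcal/mol from the computed -28.3 kcal/mol, inside the class's margin of 1.6 kcal/mol; the nearer estimate is the class's.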